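Let us begin with what the forecaster could see, and what not. It had the drawn structures, the list of bonds that change, the level and the medium. It had no number from any calculation. On the board the reactant is `C#[C:7][O:1][C:2](=O)[O:6]O`, and the products are `O=[C:2]=[O:1]` and `C#[C:7][O:6]O`.

We read the drawing ourselves. In the reactant C7 is bonded to O1, O1 to C2, and C2 to O6. In the products C7 is bonded to O6, while C2 and O1 belong to the triatomic molecule. So O6-C7 forms, O1-C7 breaks and C2-O6 breaks. The four reacting atoms C7, O1, C2 and O6 make a ring of four atoms at the saddle point.

Now the forecaster's reasoning. The forecaster expected a price for sharing the alkyne carbon between two oxygens in so small a ring. It reasoned that the release of a very stable triatomic molecule should pull the other way. The forecaster thought that the alkyne carbon would be open to attack by the peroxide oxygen, and that the neighbouring carbonyl group should let that oxygen leave C2. Weighing these, it guessed its barrier. For the geometry the forecaster pictured C2-O6 as stretched though unbroken, and it expected O6-C7 to be still long. The forecaster reasoned that the attack on C7 would come a little behind the parting at C2. With the bonds roughly equally made and unmade, it expected a central transition state.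

Then the geometry at the saddle point. The calculation gives O6-C7 at 1.61 Å and O1-C7 at 1.62 Å and C2-O6 at 1.61 Å at the transition state. For the two oxygens on C7, O6-C7 at the transition state, 1.61 Å, and O1-C7, 1.62 Å, are about the same.

Next we ask how much bonding those distances carry, and a word on the scheme belongs here: the charges are IAO charges and the bond orders are of Wiberg's kind, in the IAO basis, at B3LYP-D3(BJ)/def2-SVP on the data set's geometries. For the new bond the calculation gives a bond order of 0.60 for O6-C7 at the transition state. For the fourth side of the ring it gives a bond order of 1.32 for C2-O1. On the two breaking bonds: the bond order of O1-C7 at the transition state, 0.60, and that of C2-O6, 0.58, are about the same. By the bond orders of O6-C7 and C2-O6, the guess that the attack on C7 would come a little behind the parting at C2 did not hold. As a share of the whole change, on average the three forming and breaking bonds stand at 46% of their change in bond order at the transition state.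

Now we need energies, and their convention with them: barriers are counted from the reactant as the data set optimised it on its own; unless something else is named they are given in electronic energy, in the gas phase, at B3LYP-D3/TZVP. The RGD1 data set reports no path followed from this saddle point at a DFT level; it assigned the saddle point to this reaction with a trained classifier; the energies, at B3LYP-D3/TZVP, are the set's own, and the bond orders and charges are ours, at B3LYP-D3(BJ)/def2-SVP on the set's geometries. For the climb the calculation gives a barrier of 63.0 kcal/mol in electronic energy at B3LYP-D3/TZVP in the gas phase (above the reactant as the data set optimised it on its own). Between the two sides it gives a reaction energy in electronic energy at B3LYP-D3/TZVP in the gas phase (between the molecules of the two sides, each as the data set optimised it on its own) that comes to -16.0 kcal/mol. For the way back it gives a reverse barrier of 79.0 kcal/mol in electronic energy at B3LYP-D3/TZVP in the gas phase (above the separate products, each as the data set optimised it on its own).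

That leaves the verdicts, item by item. On the forming bond: the blind forecast of 2.00 Å for O6-C7 at the transition state came out 0.39 Å too long. On the bond from the carbonyl carbon to the peroxide oxygen: the forecast of 1.90 Å for C2-O6 came out 0.29 Å too long. On the place of the saddle point: the blind forecast that the transition state would be central holds: this is a central transition state. On the height: the blind forecast of 38.0 kcal/mol for the barrier in electronic energy at B3LYP-D3/TZVP in the gas phase (above the reactant as the data set optimised it on its own) came out 25.0 kcal/mol too low.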